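Problem. The bicyclic ketone `O=C1C[C@H]2N[C@@H]12` has a four-membered ring fused to a three-membered nitrogen ring, and it falls apart as written here: `[O:6]=[C:4]1[CH2:2][C@H:9]2[NH:1][C@@H:8]12>>[H]/[N:1]=[CH:8]\[CH:9]=[CH2:2].[O+:6]#[C-:4]`. How high is the barrier above the reactant, and what are the lengths of the three breaking bonds C4-C2, C9-N1 and C4-C8 at the transition state? The convention for the answer is this. The data set of Grambow, Pattanaik and Green gives the saddle point and the energies at B97-D3/def2-mSVP: electronic energies with zero-point energy in the gas phase, each side as the set optimised it, the molecules of a side together as one complex. Ours, at B3LYP-D3(BJ)/def2-SVP on the set's geometries, are the bond orders (Wiberg, IAO basis), the IAO charges and any energy named at that level. The set checked that the motion of the imaginary mode fits the bonds that change, and it reports no path followed down from the saddle point.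

Solution. Read the structures as drawn. The carbonyl carbon C4 is bonded to O6, to the methylene carbon C2 and to C8. C8 and C9 are bonded to each other and both carry N1, which closes the small ring. In the products C4 keeps only O6, so C4-C2 breaks and C4-C8 breaks. C9-N1 breaks as well, which opens the nitrogen ring. What remains is a chain of four atoms, in which C2-C9 rises to a double bond and N1-C8 rises to a double bond, while C4-O6 rises to a triple bond in the departing carbon monoxide. The reacting atoms make up a ring of five at the transition state.

How high is the climb? The forecaster reasoned that opening two small fused rings should pull the barrier down. It thought that weakening three single bonds at once would nevertheless keep the cost from being trivial. The calculation gives a barrier of 55.0 kcal/mol above the reactant. On the barrier: the blind forecast of 31.0 kcal/mol for the barrier came out 24.0 kcal/mol too low. For the whole step the calculation gives a -15.0 kcal/mol reaction energy. The way back has a reverse barrier of 70.0 kcal/mol above the products' complex.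

How far is each bond stretched? The forecaster expected C4-C2 to be the weakest bond and the most stretched of the three. The forecaster judged C9-N1 to be the stronger bond, and it expected only a moderate lengthening there. In the reactant the calculation gives C4-C2 measuring 1.57 Å in the reactant, C9-N1 measuring 1.45 Å and C4-C8 measuring 1.52 Å. The saddle point shows lengths of 1.98 Å for C4-C2 and 2.15 Å for C9-N1 and 1.73 Å for C4-C8 at the transition state. On the bond to the methylene carbon: the forecast of 2.15 Å for C4-C2 came out 0.17 Å too long. On the bond of the nitrogen ring: the forecast of 1.75 Å for C9-N1 came out 0.40 Å too short. On how much bonding is left: the bond order of C4-C2 at the transition state, 0.51, is larger than that of C9-N1, 0.45. Between the nitrogen ring bond and the second bond at the carbonyl carbon: C9-N1 is further along than C4-C8 at the transition state.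

The answer: a barrier of 55.0 kcal/mol above the reactant at B97-D3/def2-mSVP; C4-C2 at 1.98 Å and C9-N1 at 2.15 Å and C4-C8 at 1.73 Å at the transition state.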